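Let us start with what the forecaster could see and what stayed hidden from it. It had the two structures, the bonds that change, the level and the medium, and it saw no number from the calculation. We put the same drawing on the board: `CCCC[S:9]C.C1CC1[CH2:6][Cl:5]>>CCCC[S@@+:9](C)[CH2:6]C1CC1.[Cl-:5]`. The step drawn here, read from left to right, is a bimolecular alkylation of a sulfide by an alkyl halide to a sulfonium salt. Partner A is `CCCC[S:9]C`, which bears S9, and partner B is `[Cl:5][CH2:6]C1CC1`, which bears Cl5 and C6.

Partner B carries a ring of three carbon atoms. Reading the drawing atom by atom, we find a butyl group and a methyl group on S9, and C6 is a methylene carbon joined to Cl5 and to that ring. On the left both molecules are neutral; on the right S9 bears a positive formal charge and Cl5 is a chloride anion. S9-C6 forms and C6-Cl5 breaks in the same step, and those two bonds are what we watch at the board.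

The forecaster reasoned that a lone pair on S9 would attack C6 from the side opposite Cl5. It expected charge to be created along the way, and it expected the polar medium to stabilise the transition state. The forecaster judged sulfur to be a soft and only moderately strong nucleophile, and it judged chloride to be a fair leaving group. The forecaster argued that the cyclopropyl ring should ease the barrier slightly against a straight-chain primary chloride, and it expected the groups on S9 to add little hindrance. From these considerations the forecaster inferred one figure for the barrier. For the saddle point the forecaster expected C6-Cl5 to be noticeably stretched and S9-C6 to be still fairly long. The forecaster concluded that both bonds would be extended by comparable fractions, and that the transition state would be central.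

Now we turn to the optimised structures, beginning with the bond that breaks. The calculation starts us off with C6-Cl5 at 1.85 Å at the reactant end of the path. Next along the path comes C6-Cl5 at 2.50 Å at the transition state. The forecast of 2.35 Å for C6-Cl5 was 0.15 Å too short, which counts as a hit.

Now the bond that forms. In the optimised structure we read S9-C6 at 2.67 Å. The forecast of 2.45 Å for S9-C6 was 0.22 Å too short. Then comes S9-C6 at 1.84 Å at the product end of the path. The computed geometry also has an angle S9-C6-Cl5 of 155° at the transition state.

How far has each bond come by this point? Bond orders are Wiberg bond orders in the IAO basis and charges are IAO charges, at B3LYP-D3(BJ)/ma-def2-SVP (with p functions on hydrogen). The optimised structure carries a bond order of 0.28 for S9-C6 at the transition state and a bond order of 0.36 for C6-Cl5. S9-C6 has made 29% of its change in bond order, and C6-Cl5 has made 63% of its change in bond order. The two forming and breaking bonds have made 46% of their change in bond order on average. The blind forecast that the transition state would be central holds: this is a central transition state. What about the order of the two bonds? At the transition state, S9-C6 is less advanced than C6-Cl5. And how many stages does the path have? The path has a single stage.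

Let us write the charges side by side on the board, the reactant end and the transition state for each atom. S9 carries 0.02 e on S9 at the reactant end of the path and then 0.19 e on S9 at the transition state. C6 carries -0.19 e on C6 at the reactant end of the path and then -0.08 e on C6 at the transition state. Cl5 carries -0.21 e on Cl5 at the reactant end of the path and then -0.72 e on Cl5 at the transition state. Counted by molecule, partner A has given up 0.23 e of charge at the transition state, and partner B has taken up 0.23 e of charge at the transition state. We also compare the two possible pairings of occupied and empty orbitals. The gap from the HOMO of partner B to the LUMO of partner A at B3LYP-D3(BJ)/ma-def2-SVP (with p functions on hydrogen), 8.2 eV, is larger than the gap from the HOMO of partner A to the LUMO of partner B at B3LYP-D3(BJ)/ma-def2-SVP (with p functions on hydrogen), 6.2 eV.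

Energies come next, and we fix the convention first. Energies are given in free energy (harmonic, 1 atm) at ωB97M-V/def2-TZVP//B3LYP-D3(BJ)/ma-def2-SVP (with p functions on hydrogen) in a conductor-like polarizable continuum model of acetonitrile, unless something else is named, and a barrier is counted from the separated molecules; the geometries were optimised in that medium too. What does it cost to bring each partner into its shape at the saddle point, and what comes back from their contact? The 0.1 kcal/mol of electronic energy to distort partner A, the 18.5 kcal/mol of electronic energy to distort partner B and the electronic interaction energy of -8.9 kcal/mol between them add up to the barrier of 9.7 kcal/mol in electronic energy above the separated molecules at B3LYP-D3(BJ)/ma-def2-SVP (with p functions on hydrogen) in a conductor-like polarizable continuum model of acetonitrile. For the two ends of the step, the calculation has a reaction energy in free energy (harmonic, 1 atm) between the separate, relaxed molecules of the two sides at ωB97M-V/def2-TZVP//B3LYP-D3(BJ)/ma-def2-SVP (with p functions on hydrogen) in a conductor-like polarizable continuum model of acetonitrile that comes to 3.6 kcal/mol.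

We have kept one question for the end: how high is the climb in free energy? Each level gets its own line on the board. On the geometries optimised at B3LYP-D3(BJ)/ma-def2-SVP (with p functions on hydrogen), the saddle point's and those of the minima on both sides, the barrier in free energy (harmonic, 1 atm) above the separated molecules in a conductor-like polarizable continuum model of acetonitrile comes to 19.7 kcal/mol at B3LYP-D3(BJ)/ma-def2-SVP (with p functions on hydrogen), 22.6 kcal/mol at B3LYP-D3(BJ)/def2-TZVP, 30.2 kcal/mol at M06-2X/def2-TZVP, 27.2 kcal/mol at PBE0-D3(BJ)/def2-TZVP and 29.5 kcal/mol at ωB97M-V/def2-TZVP. The blind forecast of 26.0 kcal/mol for the barrier in free energy (harmonic, 1 atm) above the separated molecules at ωB97M-V/def2-TZVP//B3LYP-D3(BJ)/ma-def2-SVP (with p functions on hydrogen) in a conductor-like polarizable continuum model of acetonitrile was 3.5 kcal/mol too low.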